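`CC(C)(C)OC(=O)[C@H]1C[C@H:2]2[N:1]=[N:3][C@@H:8]1[CH:4]=[N:7]2`

Let us start with what is drawn on the board. The bridgehead C8 bears N3 and C4, and the carbon next to it in the ring holds the tert-butyl ester group. The other bridgehead, C2, bears N1 and N7, and its carbon neighbour is a methylene group. Here is the step as we draw it: `CC(C)(C)OC(=O)[C@H]1C[C@H:2]2[N:1]=[N:3][C@@H:8]1[CH:4]=[N:7]2>>CC(C)(C)OC(=O)[C@H]1C[CH:2]=[N:7][CH:4]=[CH:8]1.[N:3]#[N:1]`. The step drawn here, read from left to right, is a retro-Diels-Alder loss of dinitrogen from the bicyclic adduct of an azine and an alkene. Reading across the arrow, the two bonds C8-N3 and N1-C2 break, N3-N1 ends as the triple bond of dinitrogen, C8-C4 and C2-N7 rise to double bonds, and N7-C4 drops to a single bond.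

From these structures the forecaster reasoned that the two breaking bonds were aligned to go in one motion. It expected both products to be stabilised, dinitrogen by its triple bond and the ring by conjugation. The forecaster thought the strong new C2-N7 double bond would ease the reorganisation of the bonds. For the overall energy, the forecaster reasoned that dinitrogen and a conjugated ring would outweigh the loss of two carbon-nitrogen single bonds.

Now we need a convention. Unless something else is named, an energy here is an electronic energy at ωB97M-V/def2-TZVP on geometries from B3LYP-D3(BJ)/def2-SVP in the gas phase, and a barrier is counted from the reactant at its lowest located minimum. For the height of the saddle point, the calculation finds a barrier of 10.8 kcal/mol in electronic energy above the reactant at its lowest located minimum at ωB97M-V/def2-TZVP//B3LYP-D3(BJ)/def2-SVP in the gas phase. The blind forecast of 22.0 kcal/mol for the barrier in electronic energy above the reactant at its lowest located minimum at ωB97M-V/def2-TZVP//B3LYP-D3(BJ)/def2-SVP in the gas phase came out 11.2 kcal/mol too high.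

Let us now change the kind of energy and keep the saddle point. Adding the zero-point term, we reach a barrier of 8.9 kcal/mol in electronic energy with zero-point energy above the reactant at its lowest located minimum at ωB97M-V/def2-TZVP//B3LYP-D3(BJ)/def2-SVP in the gas phase. The next rung is a barrier of 9.1 kcal/mol in enthalpy above the reactant at its lowest located minimum at ωB97M-V/def2-TZVP//B3LYP-D3(BJ)/def2-SVP in the gas phase. Then comes a barrier of 8.7 kcal/mol in free energy (harmonic, 1 atm) above the reactant at its lowest located minimum at ωB97M-V/def2-TZVP//B3LYP-D3(BJ)/def2-SVP in the gas phase. Treating the soft vibrations differently, we write a barrier of 8.7 kcal/mol in free energy (low modes after Grimme, 1 atm) above the reactant at its lowest located minimum at ωB97M-V/def2-TZVP//B3LYP-D3(BJ)/def2-SVP in the gas phase. The standard state of a free energy for dissolved molecules is the reference concentration at which each of them is counted. With that reference we write a barrier of 8.7 kcal/mol in free energy (harmonic, 1 M) above the reactant at its lowest located minimum at ωB97M-V/def2-TZVP//B3LYP-D3(BJ)/def2-SVP in the gas phase, and with both changes we have a barrier of 8.7 kcal/mol in free energy (low modes after Grimme, 1 M) above the reactant at its lowest located minimum at ωB97M-V/def2-TZVP//B3LYP-D3(BJ)/def2-SVP in the gas phase.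

Next we keep the geometries and change the method. On the geometries optimised at B3LYP-D3(BJ)/def2-SVP, the saddle point's and those of the minima on both sides, the barrier in electronic energy above the reactant at its lowest located minimum in the gas phase comes to 7.4 kcal/mol at B3LYP-D3(BJ)/def2-SVP, 9.6 kcal/mol at M06-2X/6-311+G(d,p), 11.0 kcal/mol at PBE0-D3(BJ)/def2-SVP, 10.2 kcal/mol at PBE0-D3(BJ)/def2-TZVP and 10.8 kcal/mol at ωB97M-V/def2-TZVP. Each of these can be set against the method that made the geometries. Set against B3LYP-D3(BJ)/def2-SVP, M06-2X/6-311+G(d,p)//B3LYP-D3(BJ)/def2-SVP raises the barrier, counted from the reactant at its lowest located minimum, by 2.2 kcal/mol, both in electronic energy in the gas phase. The other two comparisons go on the board as a pair: set against B3LYP-D3(BJ)/def2-SVP, PBE0-D3(BJ)/def2-SVP//B3LYP-D3(BJ)/def2-SVP raises the barrier, counted from the reactant at its lowest located minimum, by 3.6 kcal/mol, both in electronic energy in the gas phase, and set against B3LYP-D3(BJ)/def2-SVP, PBE0-D3(BJ)/def2-TZVP//B3LYP-D3(BJ)/def2-SVP raises the barrier, counted from the reactant at its lowest located minimum, by 2.8 kcal/mol, both in electronic energy in the gas phase.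

Last we add a continuum around the molecule. Going from the gas phase to a conductor-like polarizable continuum model of toluene at B3LYP-D3(BJ)/def2-SVP, in electronic energy, moves the barrier, counted from the reactant at its lowest located minimum, by 1.0 kcal/mol, which counts as about the same. The other solvent comes with two models. Going from the gas phase to a conductor-like polarizable continuum model of acetonitrile at B3LYP-D3(BJ)/def2-SVP, in electronic energy, raises the barrier, counted from the reactant at its lowest located minimum, by 1.8 kcal/mol, and going from the gas phase to the SMD (solvation model based on density) continuum model of acetonitrile at B3LYP-D3(BJ)/def2-SVP, in electronic energy, raises the barrier, counted from the reactant at its lowest located minimum, by 2.2 kcal/mol.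

Where does the step lead? It leads to a reaction energy in electronic energy between the minima at the two ends of the path at ωB97M-V/def2-TZVP//B3LYP-D3(BJ)/def2-SVP in the gas phase that comes to -35.6 kcal/mol. We also write down a reaction energy in electronic energy between the minima at the two ends of the path at B3LYP-D3(BJ)/def2-SVP in the gas phase that comes to -33.7 kcal/mol. The final entry is a reaction energy in electronic energy between the separate, relaxed molecules of the two sides at ωB97M-V/def2-TZVP//B3LYP-D3(BJ)/def2-SVP in the gas phase that comes to -33.7 kcal/mol. The blind forecast of -55.0 kcal/mol for the reaction energy in electronic energy between the separate, relaxed molecules of the two sides at ωB97M-V/def2-TZVP//B3LYP-D3(BJ)/def2-SVP in the gas phase came out 21.3 kcal/mol too low.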